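Look first at what the forecaster had in front of it, and at what it lacked. It saw the two structures, the list of bonds that change, the level and the medium. It saw no energy, no length and no other number from the calculation, so you should follow it with the same blinkers on.

As drawn, from left to right, this step is a 1,3-dipolar cycloaddition of an azimine to an alkene. Partner A is `[NH:6]=[NH+:5][NH-:7]`, which bears N5, N6 and N7, and partner B is `[CH2:4]=[CH:3]C(=O)OC`, which bears C3 and C4.

What can you read off the drawing? In partner A, N5 sits in the middle of the chain and carries the formal positive charge. N6 is doubly bound to N5, and N7 carries the formal negative charge. In partner B, C3 bears the ester group and is joined by a double bond to the methylene end, C4. The two bonds that form are N6-C4 and N7-C3, and they close a five-membered ring of C3, C4, N6, N5 and N7. N6-N5 drops to a single bond, and so does C4-C3.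

Now follow the forecaster. It reasoned that the two end nitrogens share the negative charge and that partner A is therefore electron rich. It judged partner B to be electron poor because of the ester group. The forecaster concluded that the frontier orbitals should lie close in energy and that the barrier should be low. Where should the first contact come? The forecaster expected N6 to reach C4 first, with N6-C4 well advanced at the transition state. It argued that N7-C3 should lag considerably because C3 would carry much of the developing negative charge. The forecaster inferred that a low barrier and a strongly exothermic ring closure should mean an early transition state with long forming bonds.

Now you can open the calculation. It locates a transition state with a single imaginary frequency of 426i cm-1, and the path runs in one stage.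

How long are the two new bonds at that point? The optimised structure has N6-C4 at 1.90 Å at the transition state. The forecast of 2.12 Å for N6-C4 is 0.22 Å longer than the calculated value. The second new bond comes out with N7-C3 at 2.41 Å. The forecast of 2.50 Å for N7-C3 is 0.09 Å longer than the calculated value and counts as a hit. For scale, you can set beside these N6-C4 at 1.47 Å at the product end of the path and N7-C3 at 1.49 Å.

How far have the bonds come in electronic terms? For this part of the story, the charges are IAO charges and the bond orders are of Wiberg's kind, in the IAO basis, at B3LYP-D3(BJ)/def2-SVP. Start with the two new bonds: the bond order of N6-C4 at the transition state, 0.53, is larger than that of N7-C3, 0.26. Put on a common scale, N6-C4 has covered 53% of the way to its product bond order at the transition state, while N7-C3 has covered 27% of the way to its product bond order. On average the two forming bonds stand at 40% of their change in bond order, and the structure has a synchronicity of 0.68 at the transition state. Inside the partners you find a bond order of 1.25 for N6-N5 at the transition state, a bond order of 1.40 for C4-C3 and a bond order of 1.43 for N5-N7. How much charge has passed between the two molecules? Partner A has given up 0.14 e of charge at the transition state, and partner B has taken up 0.14 e of charge at the transition state.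

So what kind of transition state is this? The blind forecast that the transition state would be early does not hold: this is a central transition state.

That leaves the energies, and you need their ground rules now: the level is M06-2X/def2-TZVP//B3LYP-D3(BJ)/def2-SVP in the gas phase and the energies are given in electronic energy, unless something else is named; a barrier is counted from the separated molecules. What does it cost to bend the two molecules into shape? Here the electronic distortion energy of partner A at B3LYP-D3(BJ)/def2-SVP in the gas phase, 12.9 kcal/mol, and that of partner B, 12.4 kcal/mol, are about the same. Against that cost stands an electronic interaction energy of -24.4 kcal/mol between the two distorted partners at the transition state at B3LYP-D3(BJ)/def2-SVP in the gas phase. What about the two ends of the step? For those the calculation has a reaction energy of -37.3 kcal/mol in electronic energy between the separate, relaxed molecules of the two sides at M06-2X/def2-TZVP//B3LYP-D3(BJ)/def2-SVP in the gas phase.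

And how high is the pass between them? The calculation arrives at a barrier in electronic energy above the separated molecules at M06-2X/def2-TZVP//B3LYP-D3(BJ)/def2-SVP in the gas phase that comes to 5.3 kcal/mol. The blind forecast of 9.0 kcal/mol for the barrier in electronic energy above the separated molecules at M06-2X/def2-TZVP//B3LYP-D3(BJ)/def2-SVP in the gas phase lies 3.7 kcal/mol over the calculated value.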